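The structure under discussion is this one: `Nc1ncc[c:1](-[c:6]2sc([C@@H]3CCN3)[n:4][c:2]2-[c:9]2[cH:5]ccc(NS(=O)(=O)c3cc(F)ccc3F)[c:8]2[F:7])n1`. The drawing opens at the amino group of a pyrimidine ring, passes through C1 and across C1-C6 into a thiazole ring, whose sulfur atom sits beside C6 and whose remaining carbon carries an azetidine ring. From C2 of that thiazole the chain crosses C2-C9 into a benzene ring, which continues through a sulfonamide nitrogen to a difluorophenyl ring. C2-C9 is the moving part. The step is the passage of two joined aromatic rings through one plane. Around C2-C9, C8 bears a fluorine, C5 bears a hydrogen, C6 bears an aryl ring and N4 is bare. Going through the plane brings C6 past C5 and N4 past C8. Geometries and energies come from OrbMol v2, a neural network potential.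

The forecaster read the drawing and judged that the rings began clearly twisted, with the pyrimidine at C6 pressing on the benzene ring and the lone pair on N4 repelling F7 strongly enough to outweigh the pull of conjugation towards flatness. The forecaster also pictured the pyrimidine turned away from the thiazole, leaving the flanking rings loosely stacked and offset. In the flat form, the forecaster reasoned, H5 pointed at the pyrimidine-bearing C6 as the main cost, while F7 lay against N4 as a meeting of lone pairs. In the forecaster's view this was the kinder flat arrangement, for the pyrimidine met hydrogen rather than fluorine. The forecaster then counted the relief: the thiazole splayed its outer bonds, the pyrimidine could swing towards perpendicular to present its face to H5, and angles could open a little. What remained, it was judged, was the loss of contacts held in the twisted form and the fluorine-nitrogen repulsion, partly repaid by better conjugation. The forecaster settled on a barrier above that of an unhindered biaryl yet far from a locked axis.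

The zero is the starting minimum, the scale gas-phase electronic energy, where nothing else is named. The calculation assigns this passage a 9.1 kcal/mol barrier in electronic energy. Only one starting conformer was followed. The forecast of 6.0 kcal/mol for the barrier in electronic energy was 3.1 kcal/mol too low. The step ends 1.7 kcal/mol above its start in electronic energy. The profile also gives 7.4 kcal/mol in electronic energy for the reverse step. Thermal corrections give 9.0 kcal/mol as the free energy of activation at 298 K (low modes after Grimme). In free energy at 298 K, end minus start is 1.3 kcal/mol.

Turning to the geometry, at the saddle point the twist of one ring against the other comes to 1°; it is about 65° at the start and about 55° at the end. The guess for the twist at the start, 52°, lay about 13° too narrow. The dihedral angle C6-C2-C9-C8 is 177° at the saddle point. The benzene ring presents both its edges to the thiazole at this point. On the edge where C6 faces C5, the closest contact at the saddle point is C1···H5 at 2.31 Å. At the saddle point, where N4 meets C8, N4···F7 is down to 2.61 Å. The group joined through C1-C6 turns as well. C2-C9 is 1.48 Å at all three points. The potential was fitted to reproduce ωB97M-V/def2-TZVPD. The angle C2-C9-C5 keeps the value 122° from start to end. Only this passage was computed, not the one that brings C6 past C8.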